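Look at the starting molecule with me, `C[C:2](=[CH2:9])/[CH:8]=[CH:1]/N`, and read the groups off it. C2 carries a methyl group and a terminal methylene, C9. C1, at the other end of the carbon chain, carries the amino group. Between them stands C8, which bears only a hydrogen. What has to happen to reach `C[C:2]1=[CH:8][C@H:1](N)[CH2:9]1`? The two chain ends must be joined: C1-C9 forms. In the drawn structures C2-C9 drops to a single bond, C2-C8 rises to a double bond, and C8-C1 drops to a single bond. The product as drawn is a ring of four carbon atoms, with the methyl group on the double bond and the amino group on a saturated carbon.

And at the saddle point? There the reacting atoms C1, C8, C2 and C9 form a ring of four atoms.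

Now you need a convention for the energies, and here it is: the level is B3LYP-D3(BJ)/def2-SVP in the gas phase and the energies are given in electronic energy, unless something else is named; a barrier is counted from the minimum at the reactant end of the path. The saddle point and the minima on both sides were optimised there, and every other level is a single point on those structures.

What is open, then? How much of the barrier belongs to the dispersion term? What does a change of level do to the barrier? And how high is the barrier at each level?

Take the dispersion term as your opening question: at B3LYP-D3(BJ)/def2-SVP, in electronic energy, the D3(BJ) dispersion term moves the barrier, counted from the minimum at the reactant end of the path, by 0.3 kcal/mol, which counts as about the same.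

Then comes the change of level: going from B3LYP-D3(BJ)/def2-SVP to ωB97M-V/def2-TZVP//B3LYP-D3(BJ)/def2-SVP, in electronic energy in the gas phase, moves the barrier, counted from the minimum at the reactant end of the path, by 0.0 kcal/mol, which counts as about the same.

With the shifts in hand, you can read the barriers themselves: with the saddle point and the minima on both sides kept as optimised at B3LYP-D3(BJ)/def2-SVP, the barrier in electronic energy above the minimum at the reactant end of the path in the gas phase comes to 36.1 kcal/mol at B3LYP-D3(BJ)/def2-SVP, 36.4 kcal/mol at B3LYP/def2-SVP and 36.1 kcal/mol at ωB97M-V/def2-TZVP.

One question remains: where does the four-carbon ring stand in energy against the open chain? For the geometry's own level the computed answer is a reaction energy of 13.8 kcal/mol in electronic energy between the minima at the two ends of the path at B3LYP-D3(BJ)/def2-SVP in the gas phase. Leaving out the dispersion term, you have a reaction energy of 13.7 kcal/mol in electronic energy between the minima at the two ends of the path at B3LYP/def2-SVP//B3LYP-D3(BJ)/def2-SVP in the gas phase. The third level yields a reaction energy of 9.9 kcal/mol in electronic energy between the minima at the two ends of the path at ωB97M-V/def2-TZVP//B3LYP-D3(BJ)/def2-SVP in the gas phase.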